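Student: If I quote a barrier for this step, how far does the number move when the level of theory changes?

Tutor: Let us begin with the structures, and come to the energies once we know what the step does. One molecule is `[CH2:9]=[CH2:7]`, two methylene carbons, C9 and C7, joined by a double bond and bearing nothing else. The other is `N=[C:3]=[C:1]=[CH2:6]`, a chain of cumulated double bonds. At one end sits an imine nitrogen on C3; C3 is joined to C1, and C1 to the terminal carbon C6, which carries the hydrogen H6.

Now look at the product, `[H]/N=[C:3](/[C:1]#[CH:6])[CH2:7][CH3:9]`. C7 is attached to C3, so C7-C3 forms. H6 has left C6 and sits on C9: C6-H6 breaks and C9-H6 forms. Around these changes the multiple bonds are redrawn. C7-C9 drops to a single bond, and C3-C1 drops to a single bond as well. C1-C6 is drawn as a triple bond in the product, which leaves an ethynyl group on C3 beside the new ethyl group. The nitrogen keeps its double bond to C3 throughout.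

Count the atoms involved: C3, C1, C6, H6, C9 and C7. At the saddle point these reacting atoms form a ring of six atoms.

What the drawings leave open is the height of the climb. How high is the barrier at the level that found the geometry? How does the number change when other levels are evaluated as single points on the same set of optimised structures?

To speak of energies we need a convention: the level is B3LYP-D3(BJ)/def2-SVP in the gas phase and the energies are given in electronic energy, unless something else is named; a barrier is counted from the separated molecules.

On that footing the calculation finds a 22.1 kcal/mol barrier in electronic energy above the separated molecules at B3LYP-D3(BJ)/def2-SVP in the gas phase.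

We start with the level closest in name. Here going from B3LYP-D3(BJ)/def2-SVP to B3LYP/def2-SVP//B3LYP-D3(BJ)/def2-SVP, in electronic energy in the gas phase, raises the barrier, counted from the separated molecules, by 5.3 kcal/mol.

Next we turn to the two levels with the other basis set. For one of them, going from B3LYP-D3(BJ)/def2-SVP to M06-2X/def2-TZVP//B3LYP-D3(BJ)/def2-SVP, in electronic energy in the gas phase, raises the barrier, counted from the separated molecules, by 4.9 kcal/mol.

For the remaining one, going from B3LYP-D3(BJ)/def2-SVP to ωB97M-V/def2-TZVP//B3LYP-D3(BJ)/def2-SVP, in electronic energy in the gas phase, raises the barrier, counted from the separated molecules, by 5.4 kcal/mol.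

Set side by side for your notes, with the saddle point and the minima on both sides kept as optimised at B3LYP-D3(BJ)/def2-SVP, the barrier in electronic energy above the separated molecules in the gas phase comes to 22.1 kcal/mol at B3LYP-D3(BJ)/def2-SVP, 27.4 kcal/mol at B3LYP/def2-SVP, 27.0 kcal/mol at M06-2X/def2-TZVP and 27.5 kcal/mol at ωB97M-V/def2-TZVP.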